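How far along its path does the saddle point of the step `C[SiH:7](C)[O:5]/[CH:8]=[CH:4]\[C:1](c1ncco1)=[O:2]>>C[SiH:7](C)[O:2]/[C:1](c1ncco1)=[CH:4]\[CH:8]=[O:5]` lie, and where does that stand among the steps of its class?

The bond O2-Si7 has to be made and the bond O5-Si7 has to be broken. As drawn, from left to right, this step is a 1,5-shift of a silyl group between the two oxygens of a silyl enol ether of a 1,3-dicarbonyl compound.

Read the reactant atom by atom. Si7 carries two methyl groups and one hydrogen, and its fourth bond goes to O5. O5 sits on C8, which bears one hydrogen and is double-bonded to C4. C4 also bears one hydrogen and is joined by a single bond to C1. C1 is the carbonyl carbon of a ketone: it holds O2 by a double bond, and its third neighbour is a carbon of an oxazole ring. That ring carbon stands between the ring nitrogen and the ring oxygen. The oxazole is a five-membered ring of three carbons, one nitrogen and one oxygen, and none of its bonds is among those that change as drawn. The double bond C4-C8 is drawn with O5 and C1 on the same side.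

Now the product. Si7 keeps its two methyl groups and its hydrogen and is bound to O2. O2 sits on C1, which still holds the oxazole ring. C1 is double-bonded to C4, and C4 keeps its hydrogen and has a single bond to C8. C8, with its hydrogen and its double bond to O5, is the carbon of an aldehyde group. The double bond C1-C4 is drawn with O2 and C8 on the same side.

Between the two drawings the chain O2, C1, C4, C8, O5 keeps its order of atoms, and its single and double bonds trade places. C1-C4 rises to a double bond. C4-C8 drops to a single bond. C8-O5 rises to a double bond. O2-C1 drops to a single bond.

The two ends of the step therefore differ in what stands next to the silyl group. In the reactant, the oxygen holding Si7 sits on a carbon that bears a hydrogen; in the product, it sits on the carbon that bears the oxazole ring. At the reacting atoms the groups are these: the oxazole ring on C1, one hydrogen each on C4 and C8, and two methyl groups and a hydrogen on Si7.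

Counted from the minimum at the reactant end of the path, the energies are electronic, at B3LYP-D3(BJ)/def2-SVP in the gas phase; how far a bond has come is measured by the share made of its change in Wiberg bond order from end to end of the path. The barrier comes to 8.9 kcal/mol, the reaction energy to +0.4 kcal/mol. At the saddle point O2-Si7 measures 1.94 Å (bond order 0.45) and O5-Si7 measures 1.93 Å (bond order 0.45). There the two forming and breaking bonds have come 49% of their way on the mean; in its class, 31 steps computed alike, the median is 50% and eight of ten lie between 49% and 50%: this step lies at the lower edge of that span, within a point of its end. Cut in two at their median reaction energy, +0.7 kcal/mol, these steps stand so: the less uphill half has its saddle points at a median of 49%, the other half at 50%: within a point of each other: in this class the two halves do not part; this step is of the less uphill half. Three classes, computed alike and ordered by their median reaction energies, each with that median and, behind it, the median of how far the bonds have come at its saddle points: a 1,3-dipolar cycloaddition of an azide to an alkyne, 156 steps: -66.5 kcal/mol, 22%; a 4 pi electrocyclic ring closure of a pentadienyl cation, 185 steps: -20.9 kcal/mol, 29%; this step's class, 31 steps: +0.7 kcal/mol, 50%. Within one point of the median of this step's class: there lie eight of ten or more of its steps, and so much a next step of the class has to allow for.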